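Consider the rearrangement `C[CH2:9]/[C:4](N)=[N:1]\[C:3](N)=[CH2:5]>>C[CH2:9][CH2:5]/[C:3](N)=[N:1]\[C-:4]=[NH2+]`, in which an ethyl group changes its place within one molecule. How high is the barrier, and how long are the forming C9-C5 bond and the breaking C9-C4 bond at the transition state? The convention for the answer: unless something else is named, an energy here is an electronic energy at B3LYP-D3/TZVP in the gas phase, and a barrier is counted from the reactant as the data set optimised it on its own. The energies are the RGD1 data set's own, at B3LYP-D3/TZVP; the set assigned the saddle point to this reaction with a trained classifier and reports no path followed from it at a DFT level; bond orders and charges are ours, at B3LYP-D3(BJ)/def2-SVP on the data set's geometries.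

The solution begins with the drawn structures. In the reactant, C9 is the methylene carbon of an ethyl group and is bonded to C4. C4 also bears an amino group and is drawn with a double bond to N1. N1 is singly bonded to C3, which bears a second amino group and is drawn with a double bond to the methylene carbon C5. In the product, C9 is bonded to C5, so an n-propyl chain stands on C3. Two bonds must therefore change as drawn: C9-C5 forms and C9-C4 breaks. The drawn double bonds between C3 and C5 and between C4 and N1 have become single in the product, and double bonds are now drawn between C3 and N1 and between C4 and its amino nitrogen. C4 is left with two neighbours only, N1 and its own nitrogen, and is drawn with a negative formal charge beside a positive one on that nitrogen. The atoms C9, C4, N1, C3 and C5 close a ring of five at the transition state.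

What kind of saddle point would one picture from this? The forecaster reasoned that a saturated primary carbon has no orbital able to stay bonded to two partners at once. Both contacts of C9 should therefore be long and weak. The forecaster thought that the new bond forms only as the old one is almost gone, so the forming contact was expected to be the longer of the two. For the lengths, the calculation gives 2.22 Å for C9-C5 and 2.30 Å for C9-C4 at the transition state. The guess that the forming contact would be the longer of the two did not hold. For the forming bond, the forecast of 2.32 Å for C9-C5 came out 0.10 Å too long, which counts as a hit. For the breaking bond, the forecast of 2.22 Å for C9-C4 came out 0.08 Å too short, which counts as a hit.

How much bonding do these contacts hold? On the terms used, the charges are IAO charges and the bond orders are of Wiberg's kind, in the IAO basis, at B3LYP-D3(BJ)/def2-SVP on the data set's geometries. The calculation gives a bond order of 0.45 for C9-C5 at the transition state and a bond order of 0.39 for C9-C4. Within the bridge it gives a bond order of 1.36 for C3-C5 and a bond order of 1.33 for C3-N1.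

The height remains. The forecaster judged the product to be an amino-substituted carbene written with separated charges, and it reasoned that a divalent carbon should make the step costly. It thought that donation from the neighbouring amino group should make this carbene more bearable. The forecaster argued that the amino group on C3 would make C5 a willing acceptor for C9, and that the conjugated bridge would let charge shift smoothly. The new carbon-carbon bond was expected to repay part of what is given up at C4. The calculation gives a barrier of 77.6 kcal/mol in electronic energy at B3LYP-D3/TZVP in the gas phase (above the reactant as the data set optimised it on its own). Set against this value, the blind forecast of 52.0 kcal/mol for the barrier in electronic energy at B3LYP-D3/TZVP in the gas phase (above the reactant as the data set optimised it on its own) came out 25.6 kcal/mol too low. Between the two sides the calculation gives a reaction energy of 21.9 kcal/mol in electronic energy at B3LYP-D3/TZVP in the gas phase (between the molecules of the two sides, each as the data set optimised it on its own). For the back reaction it gives a reverse barrier of 55.7 kcal/mol in electronic energy at B3LYP-D3/TZVP in the gas phase (above the product as the data set optimised it on its own).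

Answer: a barrier of 77.6 kcal/mol in electronic energy at B3LYP-D3/TZVP in the gas phase (above the reactant as the data set optimised it on its own); C9-C5 at 2.22 Å and C9-C4 at 2.30 Å at the transition state.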